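The forecaster could see the drawn structures, the list of bonds that change, the level and the medium. It could see no energy, no length and no bond order from the calculation.

The structures themselves are quickly read. The reactant is `C=C(O)C(N)=O`, written with labels as `N[C:6](=O)[C:8](O)=[CH2:1]`. The amide carbon C6 is bonded to C8. C8 bears a hydroxyl group and is double-bonded to the end carbon C1, and H1 is one of the hydrogens on C1. The products are `N[CH:6]=O` and `[CH:1]#[C:8]O`. Setting the two sides next to each other, C6-H1 forms, C1-H1 breaks and C6-C8 breaks. The four atoms H1, C1, C8 and C6 make a ring of four at the transition state.

The forecaster reasoned that a hydrogen moving between two carbons in so tight a ring could not keep good overlap at both ends. It thought that the hydroxyl and amino groups would give only slight help, since to the forecaster the heteroatoms were spectators. The forecaster judged that two bonds given up would not be paid back by one new bond and a stronger pi system. The products were expected to lie above the reactant, so the transition state should look like them. On that reasoning the forecaster pictured C1-H1 as considerably stretched and expected C6-C8 to be far along toward cleavage. The forecaster concluded that a four-atom hydrogen transfer joined to carbon-carbon cleavage should be costly.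

Now the picture at the saddle point. The calculation gives lengths of 1.22 Å for C6-H1 and 1.79 Å for C1-H1 and 1.60 Å for C6-C8 at the transition state. For the words that come next, bond orders are Wiberg bond orders in the IAO basis and charges are IAO charges, at B3LYP-D3(BJ)/def2-SVP on the data set's geometries. At the saddle point the calculation finds a C6-H1 bond order of 0.66 at the transition state, a C1-H1 bond order of 0.17 and a C6-C8 bond order of 0.72. The bond between the two carbons that stay joined shows a C8-C1 bond order of 1.89. On how far each bond to the hydrogen has changed: C6-H1 has made 74% of its change in bond order, and C1-H1 has made 82% of its change in bond order. For the carbon-carbon bond, C6-C8 has made 26% of its change in bond order. Set against the hydrogen's old bond, at the transition state, C6-C8 is less advanced than C1-H1. Over the set of bonds, on average the three forming and breaking bonds stand at 60% of their change in bond order at the transition state, and the calculation gives a synchronicity of 0.71 at the transition state.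

The remaining question is how high the saddle point stands. A word on conventions: what follows is electronic energy at B3LYP-D3/TZVP in the gas phase wherever nothing else is named, with each barrier counted from the reactant as the data set optimised it on its own. The RGD1 data set gives the energies, at B3LYP-D3/TZVP; ours, on the set's geometries, are the bond orders and charges, at B3LYP-D3(BJ)/def2-SVP; the set assigned the saddle point to this reaction with a trained classifier, and it reports no path followed from it at a DFT level. For the forward direction the calculation gives a barrier in electronic energy at B3LYP-D3/TZVP in the gas phase (above the reactant as the data set optimised it on its own) that comes to 124.6 kcal/mol. Between the two sides it gives a 53.3 kcal/mol reaction energy in electronic energy at B3LYP-D3/TZVP in the gas phase (between the molecules of the two sides, each as the data set optimised it on its own). For the way back it gives a reverse barrier in electronic energy at B3LYP-D3/TZVP in the gas phase (above the separate products, each as the data set optimised it on its own) that comes to 71.2 kcal/mol.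

That leaves the four items, one by one. On the look of the transition state: the blind forecast that the transition state would be late holds: the saddle point is late. On the hydrogen's old bond: the blind forecast of 1.40 Å for C1-H1 at the transition state came out 0.39 Å too short. On the carbon-carbon bond that breaks: the forecast of 2.00 Å for C6-C8 came out 0.40 Å too long. On the height: the blind forecast of 78.0 kcal/mol for the barrier in electronic energy at B3LYP-D3/TZVP in the gas phase (above the reactant as the data set optimised it on its own) came out 46.6 kcal/mol too low.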